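Which groups sit on or next to the reacting atoms of `C[C:8]([O:9][CH2:5][C:1](c1cccc(Cl)c1)=[CH2:3])=[S:7]>>C[C:8](=[O:9])[S:7][CH2:3][C:1](c1cccc(Cl)c1)=[CH2:5]`? C8 bears a methyl group, a double bond to S7 and a single bond to O9. O9 links C8 to the methylene carbon C5, and C5 is bonded to C1. C1 carries a chlorophenyl group, with the chlorine meta to the point of attachment, and a double bond to the terminal methylene carbon C3.

What kind of step joins the two sides? As drawn, from left to right, this step is a concerted [3,3] rearrangement of an O-allylic thiono compound to the S-allylic thiolo compound.

Which bonds change, and what is new in the product `[CH2:5]=[C:1]([CH2:3][S:7][C:8](C)=[O:9])c1cccc(Cl)c1`? S7-C3 forms and O9-C5 breaks. C8-O9 rises to a double bond and S7-C8 drops to a single bond, which leaves C8 bearing the methyl group, O9 and S7. C5-C1 rises to a double bond and C1-C3 drops to a single bond. C5 is now the terminal methylene carbon, and C3 is a methylene carbon between S7 and C1.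

The geometries come from B3LYP-D3(BJ)/def2-SVP; the barriers, electronic energies in the gas phase, count from the reactant at its lowest located minimum. This step's numbers are for its chair transition state. At B3LYP-D3(BJ)/def2-SVP this step's barrier is 29.1 kcal/mol, at ωB97M-V/def2-TZVP 32.8 kcal/mol: a move by +3.7 kcal/mol. In its class, 201 steps computed alike, the same change comes to +5.1 kcal/mol in the median and to between +4.1 kcal/mol and +5.8 kcal/mol in eight of ten: this step lies under the lower end of that span. What carries over to a next step computed alike is the barrier at B3LYP-D3(BJ)/def2-SVP plus the class's median, with an allowance of 1.0 kcal/mol, as an estimate of the barrier at ωB97M-V/def2-TZVP: in the class itself that held for eight of ten or more of the steps. Left as it stands, this step's 29.1 kcal/mol at B3LYP-D3(BJ)/def2-SVP lies 3.7 kcal/mol from its barrier at ωB97M-V/def2-TZVP; once the median is added the distance is 1.4 kcal/mol (the sum: 34.2 kcal/mol): outside the allowance. This step is one of the 201 steps counted.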